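What does this silicon compound do in this step, and how high is its barrier?

Let us begin with the groups on the atoms that react, and with the reaction as drawn: `COc1ccccc1[SiH2:9][CH2:6]/[CH:4]=[CH:1]/C>>COc1ccccc1[SiH2:9][C@@H:1](C)[CH:4]=[CH2:6]`. The silicon atom Si9 carries two hydrogens and a benzene ring, and that ring has a methoxy group on the carbon next to the one bonded to silicon. The fourth bond of Si9 goes to C6, a methylene carbon. C6 is joined to C4, which bears one hydrogen, and C4 is doubly bonded to C1, which bears one hydrogen and a methyl group. Across the C4-C1 double bond, C6 and the methyl group are drawn trans to each other. The reactant as drawn has no stereocentre. The step drawn here, read from left to right, is a 1,3-silyl shift of an allylsilane.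

Take the changes one at a time and keep the labels in view. Four atoms carry all of them: Si9, C6, C4 and C1. The Si9-C6 bond breaks. The Si9-C1 bond forms, so the silicon moves to the carbon that carries the methyl group. C4 stays in the middle of the chain: the C6-C4 bond rises to a double bond, and the C4-C1 bond drops to a single bond. No hydrogen changes its place, and the benzene ring, its methoxy group and the two hydrogens on silicon stay as they are. In the product, C1 now bears Si9, C4, the methyl group and one hydrogen; it is a stereocentre, drawn with one definite configuration, and C6 is now a methylene end.

Gas phase, electronic energies, barriers from the reactant at its lowest located minimum; the geometries come from B3LYP-D3(BJ)/def2-SVP. This step's barrier reads 48.4 kcal/mol at M06-2X/def2-TZVP and 50.3 kcal/mol at ωB97M-V/def2-TZVP, a move by +1.9 kcal/mol. Over 138 steps of the class, computed alike, that change has a median of +1.5 kcal/mol; its middle eight tenths run from +1.1 kcal/mol to +2.0 kcal/mol: this step lies inside that span. Add the class's median to a barrier at M06-2X/def2-TZVP: in eight of ten or more of these steps the sum lay within 0.5 kcal/mol of the barrier at ωB97M-V/def2-TZVP; on a next step of the class allow for as much. This step's own sum, 49.9 kcal/mol, misses its barrier at ωB97M-V/def2-TZVP by 0.4 kcal/mol: within the allowance; taken as it is, the barrier at M06-2X/def2-TZVP misses that at ωB97M-V/def2-TZVP by 1.9 kcal/mol; this step is one of the 138 steps counted.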